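`C1CC1[N+:9](=[CH2:7])[O-:1].C/[CH:6]=[CH:4]/C=O`

Two new bonds have to be made, C7-C4 and O1-C6, in `C1CC1[N+:9](=[CH2:7])[O-:1].C/[CH:6]=[CH:4]/C=O>>C[C@@H:6]1[O:1][N:9](C2CC2)[CH2:7][C@H:4]1C=O`. As drawn, from left to right, this step is a 1,3-dipolar cycloaddition of a nitrone to an alkene. Two molecules stand on the left. The first is the nitrone: N9 carries a formal plus charge, a cyclopropyl ring, a double bond to the methylene carbon C7 and a single bond to O1, which carries a formal minus charge. The second is crotonaldehyde, a trans alkene. Its carbon C6 has one hydrogen and a methyl group, and its carbon C4 has one hydrogen and a formyl group. One molecule stands on the right: an isoxazolidine, a neutral five-membered ring in which O1 and N9 are neighbours and neither atom has a formal charge. The new bond C7-C4 ties the methylene end of the nitrone to the formyl-bearing carbon of the alkene. The new bond O1-C6 ties the nitrone oxygen to the methyl-bearing carbon. No bond breaks outright as drawn. C7-N9 drops to a single bond, and C4-C6 drops to a single bond. C4 and C6 are stereocentres in the product, each drawn with a defined configuration.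

By reaction energy is meant the difference between the separate, relaxed molecules of the two sides; the two levels differ in how the energy is computed, not in the structures: the geometries are those of B3LYP-D3(BJ)/def2-SVP; the comparison is of electronic energies in the gas phase. The reaction energy of this step is -27.0 kcal/mol at B3LYP-D3(BJ)/def2-SVP, -20.1 kcal/mol at B3LYP-D3(BJ)/def2-TZVP: a shift of +6.9 kcal/mol. In this class, with 482 steps counted, the shift has a median of +7.3 kcal/mol, eight of ten from +6.2 kcal/mol to +8.4 kcal/mol; this step, one of those counted, lies inside that span. As to a further step of the class, its reaction energy at B3LYP-D3(BJ)/def2-SVP plus 7.3 kcal/mol stands for the one at B3LYP-D3(BJ)/def2-TZVP, allowing 1.1 kcal/mol, that span's farthest reach from its median; the margin is on the shift between the two levels alone, not on how accurate either level is. For this step the rule yields -27.0 kcal/mol plus 7.3 kcal/mol, that is -19.7 kcal/mol, against -20.1 kcal/mol at B3LYP-D3(BJ)/def2-TZVP; the difference, 0.4 kcal/mol, is inside the margin. This step's reaction energy is better taken from ωB97M-V/def2-TZVP, which on the same geometries gives -31.8 kcal/mol.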